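Bonds to make and break in `C[C:4]1(C)[O:2][CH:6]=[C:8]1C=O>>C[C:4](C)=[C:8](C=O)[CH:6]=[O:2]`: O2-C4 breaks, and the other changes are changes of order between atoms already bonded. As drawn, from left to right, this step is a four-electron ring opening of a 2H-oxete. The reactant `C[C:4]1(C)[O:2][CH:6]=[C:8]1C=O` is a four-membered ring of O2, C4, C8 and C6, with one oxygen and three carbons. C4 carries two methyl groups and is bonded to O2 and C8. C6 carries one hydrogen and is double-bonded to C8, which also bears a formyl group. The product `C[C:4](C)=[C:8](C=O)[CH:6]=[O:2]` has no ring. O2-C6 rises to a double bond, and C6, with its hydrogen, is now a formyl carbon, the second one on C8. C8-C4 rises to a double bond, with both methyl groups at its C4 end. C6-C8 drops to a single bond. One level serves throughout, B3LYP-D3(BJ)/def2-SVP, and the energies are electronic; no structure was relaxed in a solvent model: each such model acts on the gas-phase geometries as they are; as its zero a barrier has the reactant at its lowest located minimum. The barrier of this step is 18.9 kcal/mol in the gas phase, 17.7 kcal/mol in a conductor-like polarizable continuum model of toluene: the change of medium shifts the barrier by -1.2 kcal/mol. Among the steps counted for the class, 318 in all, the median of the shifts is -0.9 kcal/mol, and -1.3 kcal/mol to -0.4 kcal/mol is the span of eight in ten; this step belongs to those counted and lies within that span. When a further step of the class is taken up, the estimate of the barrier in the conductor-like model of toluene is the value in the gas phase less 0.9 kcal/mol, plus or minus 0.5 kcal/mol (so far does the span reach from its median); no error of a continuum model is in that margin, only the spread of the shift; the margin of this class is larger than half of its median shift (0.5 kcal/mol against 0.9 kcal/mol): in eight of ten counted steps the barrier shifts the same way, by -1.3 kcal/mol at one end and -0.4 kcal/mol at the other. This step's barrier by the rule is 18.9 kcal/mol less 0.9 kcal/mol, which is 18.0 kcal/mol, beside 17.7 kcal/mol computed in the conductor-like model of toluene; the gap, 0.3 kcal/mol, lies inside the margin; had nothing been taken off, 1.2 kcal/mol would lie between the two.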